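Take the step as drawn: `C[Si](C)(C)C/C=[C:3]1/[CH2:8][C:4](=O)[O:1]1>>C[Si](C)(C)CC=[C:3]=[CH2:8].O=[C:4]=[O:1]`. The step drawn here, read from left to right, is a loss of carbon dioxide from a 4-alkylidene beta-lactone to an allene. What do you find on and next to the reacting atoms? C3 carries an exocyclic double bond to a carbon with one hydrogen. That carbon bears a methylene group, and this methylene bears the trimethylsilyl group. C8 is a methylene with two hydrogens, bonded to C3 and C4. C4 is the carbonyl carbon of the lactone, and O1 is the oxygen that joins C4 to C3. The ring as drawn has four members. Which bonds must break? There are two of them: C8-C4 and O1-C3. And what do you get from the pieces that remain? C8-C3 rises to a double bond, which makes C8 the methylene end of the allene, with C3 at its centre and the trimethylsilylmethyl chain at the other end. C4-O1 rises to a double bond, and C4 with its two oxygens makes up carbon dioxide. Barriers are heights above the reactant at its lowest located minimum; no structure was relaxed in a solvent model: each such model acts on the gas-phase geometries as they are; the level is B3LYP-D3(BJ)/def2-SVP throughout, and the kind of energy is electronic. This step has a barrier of 43.4 kcal/mol in the gas phase and one of 40.2 kcal/mol in a conductor-like polarizable continuum model of acetonitrile; that makes a shift of -3.2 kcal/mol. With 60 steps of this class counted, eight of ten shifts lie from -3.6 kcal/mol to -0.5 kcal/mol, around a median of -2.1 kcal/mol; this step, itself counted, lies within that span. Turning to a further step of this class, the class's rule gives that step's barrier in the conductor-like model of acetonitrile as the one in the gas phase less 2.1 kcal/mol; the margin on that is 1.6 kcal/mol, the span's greatest distance from the median; what the margin covers is the shift's spread among the counted steps, not a model's error; the margin of this class is larger than half of its median shift (1.6 kcal/mol against 2.1 kcal/mol): in eight of ten counted steps the barrier shifts the same way, by -3.6 kcal/mol at one end and -0.5 kcal/mol at the other. Carried out on this step, the rule gives 43.4 kcal/mol less 2.1 kcal/mol, that is 41.3 kcal/mol; the calculation in the conductor-like model of acetonitrile gives 40.2 kcal/mol, and that leaves 1.1 kcal/mol, inside the margin; with nothing taken off the gap would be 3.2 kcal/mol.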